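The bonds to be made in `CCC(=O)c1ccc([C:7]#[N+:3][S-:1])cc1.Cl[C:4]#[CH:2]>>CCC(=O)c1ccc(-[c:7]2[n:3][s:1][cH:2][c:4]2Cl)cc1` are C7-C4 and S1-C2, and the bonds that give up their triple character are C7-N3 and C4-C2. The step drawn here, read from left to right, is a 1,3-dipolar cycloaddition of a nitrile sulfide to an alkyne. In the nitrile sulfide, C7 is triply bonded to N3, N3 carries the formal positive charge, and S1, bonded to N3 alone, carries the formal negative charge. C7 bears a benzene ring, and para to C7 that ring carries a propanoyl group, a ketone whose carbonyl carbon is attached to the ring and to an ethyl group. This ketone lies outside the labelled atoms, and none of its bonds is among those that change. The alkyne is chloroacetylene, with C4 and C2 joined by the triple bond. C4 bears the chlorine atom and C2 bears the hydrogen atom, so the two ends of the alkyne are different. Of the two ways of joining the ends of the two molecules, the one drawn joins C7 to C4, the chlorine-bearing carbon, and S1 to C2, the hydrogen-bearing carbon. Every atom of both reactants stands in the product, and nothing is lost. New in the product is a five-membered ring of S1, N3, C7, C4 and C2, an isothiazole that carries no formal charges. In this ring C7 bears the aryl group, C4 the chlorine atom and C2 the hydrogen atom, and S1 is bonded to both N3 and C2. On geometries from B3LYP-D3(BJ)/def2-SVP throughout: electronic energies in the gas phase, with barriers from the separated molecules. This step's barrier reads 14.5 kcal/mol at M06-2X/def2-TZVP and 12.2 kcal/mol at ωB97M-V/def2-TZVP, a move by -2.3 kcal/mol. For that change the class's median is -1.8 kcal/mol over 298 steps computed alike; eight of ten lie between -2.5 kcal/mol and -1.2 kcal/mol; this step lies inside that span. The barrier at M06-2X/def2-TZVP with the class's median added came within 0.7 kcal/mol of the barrier at ωB97M-V/def2-TZVP in eight of ten or more of these steps: allow for as much on a next step of the class. This step's own sum, 12.7 kcal/mol, misses its barrier at ωB97M-V/def2-TZVP by 0.5 kcal/mol: within the allowance.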